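Which bonds have to be made and broken in `C[C@@]1(c2ccc(F)cc2)C[C@@H:1]2[CH:6]=[CH:9][C@H:3]1[C:5](=O)[O:4]2>>O=[C:5]=[O:4].C[C@@]1(c2ccc(F)cc2)C[CH:1]=[CH:6][CH:9]=[CH:3]1`?

As drawn, from left to right, this step is a retro-Diels-Alder loss of carbon dioxide from the bicyclic adduct of a 2-pyrone and an alkene.

Two single bonds break: C3-C5 and C1-O4. Between atoms that stand apart in the reactant, the product side has no new bond. The new feature there is three double bonds, each between atoms already joined by a single bond in the reactant.

What does the reactant consist of? It is a bridged lactone with two bridgehead carbons, C1 and C3, joined by three bridges. One bridge is the double bond between C6 and C9, and each of these two carbons carries one hydrogen. The second is the ester link, with O4 on C1 and C5 on C3, and C5 also carries the carbonyl oxygen. The third runs from C1 through a methylene carbon to a ring carbon that is bonded to C3. That ring carbon carries a methyl group and a fluorophenyl group, with the fluorine para on the phenyl ring. C1 and C3 each carry one hydrogen and are stereocentres as drawn.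

What stands on the product side? There are two neutral molecules. One is carbon dioxide, made up of C5, O4 and the carbonyl oxygen; O4-C5 rises to a double bond. The other is a cyclohexadiene, a six-membered ring of carbon atoms. In it, C3-C9 rises to a double bond, C6-C1 rises to a double bond, and C9-C6 drops to a single bond. C1 and C3 are the outer carbons of the diene chain, and the methylene carbon and the carbon with the methyl and fluorophenyl groups link them.

The two levels differ in how the energy is computed, not in the structures: the geometries are those of B3LYP-D3(BJ)/def2-SVP; the comparison is of electronic energies in the gas phase; by reaction energy is meant the difference between the separate, relaxed molecules of the two sides.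

At B3LYP-D3(BJ)/def2-SVP this step's reaction energy is -4.0 kcal/mol; at B3LYP-D3(BJ)/def2-TZVP it is -10.2 kcal/mol: the reaction energy shifts by -6.2 kcal/mol.

For this class (384 counted steps), the same change of level shifts the reaction energy by -6.7 kcal/mol in the median, by -7.5 kcal/mol to -6.2 kcal/mol in eight of ten; among those counted, this step lies at the upper end of that span.

On a further step of the class, its reaction energy at B3LYP-D3(BJ)/def2-SVP less 6.7 kcal/mol stands for the one at B3LYP-D3(BJ)/def2-TZVP, allowing 0.8 kcal/mol, that span's farthest reach from its median; what the margin covers is the shift's spread among the counted steps, not the error of either level.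

Applied to this step, the rule turns -4.0 kcal/mol into -10.7 kcal/mol (less 6.7 kcal/mol); at B3LYP-D3(BJ)/def2-TZVP the calculation gives -10.2 kcal/mol; the two values lie 0.5 kcal/mol apart, inside the margin.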